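A: Start from the bonds in `CCO[C:1]1=[C:7](C(F)(F)F)[C@@H:5]2CC[C@H:9]1[C:6]2=[O:2]>>CCO[C:1]1=[CH:9]CC[CH:5]=[C:7]1C(F)(F)F.[C-:6]#[O+:2]`. C5-C6 and C9-C6 have to break, and the drawing marks no bond as forming. C6 is the ketone carbon of the one-carbon bridge, joined to both C5 and C9. Once both of those bonds are gone, C6 and O2 depart as carbon monoxide.

B: And the six-membered ring that stays behind?

A: It holds C1, C7, C5, C9 and the two methylene carbons. C1 keeps the ethoxy group and C7 keeps the trifluoromethyl group. In the drawn product, C5-C7 rises to a double bond, C1-C9 rises to a double bond, and C7-C1 drops to a single bond, while in the carbon monoxide C6-O2 rises to a triple bond.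

B: The step drawn here, read from left to right, is a cheletropic loss of carbon monoxide from a cyclic ketone to a diene.

A: The saddle point and the minima on both sides were optimised at B3LYP-D3(BJ)/def2-SVP in the gas phase. Every other level here is a single point on those geometries.

B: Then the open questions are plain ones. How high is the barrier at each level? What is the energy between the two sides at each level? How far does each level stand from the level of the geometries?

A: Take the geometries' own level to begin with. Unless something else is named, an energy here is an electronic energy at B3LYP-D3(BJ)/def2-SVP in the gas phase and a barrier is counted from the reactant at its lowest located minimum. For this loss of carbon monoxide the calculation gives a barrier of 35.9 kcal/mol at B3LYP-D3(BJ)/def2-SVP in the gas phase, in electronic energy, above the reactant at its lowest located minimum. Between the two sides of the step it finds a reaction energy of 10.9 kcal/mol at B3LYP-D3(BJ)/def2-SVP in the gas phase, in electronic energy, between the separate, relaxed molecules of the two sides.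

B: What comes out with B3LYP-D3(BJ)/def2-TZVP, where the basis set changes?

A: There the step has a barrier of 32.5 kcal/mol at B3LYP-D3(BJ)/def2-TZVP//B3LYP-D3(BJ)/def2-SVP in the gas phase, in electronic energy, above the reactant at its lowest located minimum. Its two sides are separated by a reaction energy of 4.0 kcal/mol at B3LYP-D3(BJ)/def2-TZVP//B3LYP-D3(BJ)/def2-SVP in the gas phase, in electronic energy, between the separate, relaxed molecules of the two sides. Set against B3LYP-D3(BJ)/def2-SVP, B3LYP-D3(BJ)/def2-TZVP//B3LYP-D3(BJ)/def2-SVP lowers the barrier, counted from the reactant at its lowest located minimum, by 3.4 kcal/mol; both barriers are in electronic energy in the gas phase.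

B: Now keep the basis set of the geometries and change the name in front: PBE0-D3(BJ)/def2-SVP?

A: The same saddle point then carries a barrier of 42.3 kcal/mol at PBE0-D3(BJ)/def2-SVP//B3LYP-D3(BJ)/def2-SVP in the gas phase, in electronic energy, above the reactant at its lowest located minimum. For the two sides the calculation has a reaction energy of 21.2 kcal/mol at PBE0-D3(BJ)/def2-SVP//B3LYP-D3(BJ)/def2-SVP in the gas phase, in electronic energy, between the separate, relaxed molecules of the two sides. Set against B3LYP-D3(BJ)/def2-SVP, PBE0-D3(BJ)/def2-SVP//B3LYP-D3(BJ)/def2-SVP raises the barrier, counted from the reactant at its lowest located minimum, by 6.4 kcal/mol; both barriers are in electronic energy in the gas phase.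

B: That leaves three levels. What does M06-2X/6-31G(d) give?

A: Its single points yield a barrier of 37.0 kcal/mol at M06-2X/6-31G(d)//B3LYP-D3(BJ)/def2-SVP in the gas phase, in electronic energy, above the reactant at its lowest located minimum. Across the step they yield a reaction energy of 8.5 kcal/mol at M06-2X/6-31G(d)//B3LYP-D3(BJ)/def2-SVP in the gas phase, in electronic energy, between the separate, relaxed molecules of the two sides. Set against B3LYP-D3(BJ)/def2-SVP, M06-2X/6-31G(d)//B3LYP-D3(BJ)/def2-SVP raises the barrier, counted from the reactant at its lowest located minimum, by 1.1 kcal/mol; both barriers are in electronic energy in the gas phase.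

B: And M06-2X/6-311+G(d,p)?

A: That one comes to a barrier of 36.1 kcal/mol at M06-2X/6-311+G(d,p)//B3LYP-D3(BJ)/def2-SVP in the gas phase, in electronic energy, above the reactant at its lowest located minimum. Its figure for the two sides is a reaction energy of 4.9 kcal/mol at M06-2X/6-311+G(d,p)//B3LYP-D3(BJ)/def2-SVP in the gas phase, in electronic energy, between the separate, relaxed molecules of the two sides. Set against B3LYP-D3(BJ)/def2-SVP, M06-2X/6-311+G(d,p)//B3LYP-D3(BJ)/def2-SVP moves the barrier, counted from the reactant at its lowest located minimum, by 0.2 kcal/mol: the two values count as about the same; both barriers are in electronic energy in the gas phase.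

B: And the last basis set on the list, in M06-2X/def2-TZVP: where does that level put the saddle point?

A: The calculation places it at a barrier of 35.6 kcal/mol at M06-2X/def2-TZVP//B3LYP-D3(BJ)/def2-SVP in the gas phase, in electronic energy, above the reactant at its lowest located minimum. The two sides stand at a reaction energy of 3.3 kcal/mol at M06-2X/def2-TZVP//B3LYP-D3(BJ)/def2-SVP in the gas phase, in electronic energy, between the separate, relaxed molecules of the two sides. Set against B3LYP-D3(BJ)/def2-SVP, M06-2X/def2-TZVP//B3LYP-D3(BJ)/def2-SVP moves the barrier, counted from the reactant at its lowest located minimum, by 0.3 kcal/mol: the two values count as about the same; both barriers are in electronic energy in the gas phase.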